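Question: which bonds are made and broken when `Cl[C:5](=[CH2:4])[CH:6]=[O:2].CCO[CH:7]=[CH2:1]>>CCO[C@H:7]1[O:2][CH:6]=[C:5](Cl)[CH2:4][CH2:1]1` runs from left to right, and what margin belongs on the barrier of a further step of the class?

The step drawn here, read from left to right, is a hetero-Diels-Alder reaction of a heterodiene with an alkene.

The bonds to be made are C4-C1 and O2-C7, and what gives way is one bond in each of three double bonds: C4-C5, C6-O2 and C1-C7 each drop to a single bond, and C5-C6 rises to a double bond. In the heterodiene `[CH2:4]=[C:5](Cl)[CH:6]=[O:2]`, the chain runs from the aldehyde oxygen O2 through the aldehyde carbon C6, which bears one hydrogen, to C5, which bears the chlorine, and on to the methylene end C4. The alkene `[CH2:1]=[CH:7]OCC`, ethyl vinyl ether, has C7 bearing the ethoxy oxygen and one hydrogen, and C1 as its methylene end. The product `CCO[C@@H:7]1[CH2:1][CH2:4][C:5](Cl)=[CH:6][O:2]1` is new in its ring of six atoms, closed by C4-C1 and O2-C7: C7 now bears two oxygens, O2 and the ethoxy oxygen, C4 and C1 are neighbouring methylene groups, and the chlorine stands on the ring double bond at C5. The saddle point of the calculation is endo, with the ethoxy group as reference, and there the reacting atoms form a ring of six atoms.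

In this class two molecules meet at the saddle point; its barriers here are measured from the separated molecules, at B3LYP-D3(BJ)/def2-SVP, on that level's own geometries and harmonic frequencies, each gas ideal at 1 atm, 298.15 K. A free energy of activation holds more than the electronic barrier: the changes in zero-point energy and thermal enthalpy, and the entropy change times minus the temperature. A correction of +14.6 kcal/mol leads from this step's barrier of 8.2 kcal/mol in electronic energy to 22.8 kcal/mol in free energy. Taken alone the entropy term amounts to +13.4 kcal/mol; joining two freely moving molecules into one unit at the saddle point trades translation and rotation for vibration. 153 steps counted for the class: a median correction of +14.6 kcal/mol, four in five between +13.8 kcal/mol and +15.5 kcal/mol; this step's correction lies inside that range. With 14.6 kcal/mol added, the electronic barrier met the barrier in free energy within 0.9 kcal/mol in at least four of five counted steps; the same serves for a further step of the class. Checked on this step itself: 22.8 kcal/mol from the rule, 22.8 kcal/mol from the calculation, a distance of 0.0 kcal/mol, inside the margin.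

How often such an estimate holds was counted on some computed cases of the class; for further cases it may hold less often.

On the same geometries the more reliable ωB97M-V/def2-TZVP gives this step an electronic barrier of 15.6 kcal/mol.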